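The two reactants are `CC(=O)/[CH:5]=[N+:9](/C)[O-:8]` and `CC(=O)[C:3]#[CH:1]`. In the first, C5 is double-bonded to N9, which carries a methyl group, a formal positive charge and the negatively charged O8; an acetyl group sits on C5. In the second, C3 and C1 share a triple bond, C3 bears an acetyl group and C1 bears only a hydrogen.

What has to happen to reach `CC(=O)[C@H:5]1[N:9](C)[O:8][CH:1]=[C:3]1C(C)=O`? C5-C3 forms and O8-C1 forms. C5-N9 drops to a single bond, and the triple bond between C3 and C1 is drawn as a double bond in the product. At the transition state the reacting atoms form a ring of five atoms.

How high would one place the saddle point from the structures alone? The forecaster reasoned that the acetyl group on the alkyne should make the terminal carbon the electrophilic end, and that the oxygen of the other partner would be its natural counterpart. It reasoned that the acetyl group on C5 should weaken that carbon as a nucleophile. The forecaster argued that the new carbon-carbon bond would have to close at the substituted alkyne carbon, which it expected to add to the cost. With acetyl groups on both partners it expected a frontier orbital gap that would be nothing special.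

And the energy of the whole step? The forecaster reasoned that two new sigma bonds should outweigh the pi bonding given up, and that an alkyne would release more than an alkene. It expected a slight cost from the conjugation lost at C5.

A convention comes before any energy: barriers are counted from the separated molecules; unless something else is named they are given in electronic energy, in the gas phase, at ωB97M-V/def2-TZVP//B3LYP-D3(BJ)/def2-SVP. For the climb to the saddle point the calculation gives a barrier of 6.7 kcal/mol in electronic energy above the separated molecules at ωB97M-V/def2-TZVP//B3LYP-D3(BJ)/def2-SVP in the gas phase. The blind forecast of 15.0 kcal/mol for the barrier in electronic energy above the separated molecules at ωB97M-V/def2-TZVP//B3LYP-D3(BJ)/def2-SVP in the gas phase lies 8.3 kcal/mol over the calculated value.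

The product side comes out with a -55.9 kcal/mol reaction energy in electronic energy between the separate, relaxed molecules of the two sides at ωB97M-V/def2-TZVP//B3LYP-D3(BJ)/def2-SVP in the gas phase. On this quantity, the blind forecast of -42.0 kcal/mol for the reaction energy in electronic energy between the separate, relaxed molecules of the two sides at ωB97M-V/def2-TZVP//B3LYP-D3(BJ)/def2-SVP in the gas phase lies 13.9 kcal/mol over the calculated value.

From where else can the count begin? The two partners form a complex on the way in, and from that minimum the same saddle point stands at a barrier of 14.9 kcal/mol in electronic energy above the complex of the two partners at ωB97M-V/def2-TZVP//B3LYP-D3(BJ)/def2-SVP in the gas phase. At the level of the geometries, counted from the complex of the two partners the barrier in electronic energy at B3LYP-D3(BJ)/def2-SVP in the gas phase is 11.4 kcal/mol higher than counted from the separated molecules. The depth of the complex is no sharp number here: in a double-zeta basis close partners borrow each other's basis functions, and that lowers both the complex and the transition state by a few kcal/mol against the separated molecules.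

What do other levels make of the same geometries? Side by side, the barrier in electronic energy above the separated molecules in the gas phase, always with the saddle point and the minima on both sides as optimised at B3LYP-D3(BJ)/def2-SVP, comes to 2.8 kcal/mol at B3LYP-D3(BJ)/def2-SVP, 5.8 kcal/mol at M06-2X/6-311+G(d,p), 7.8 kcal/mol at ωB97X-D/6-311+G(d,p), 9.6 kcal/mol at ωB97X-D/def2-TZVP and 6.7 kcal/mol at ωB97M-V/def2-TZVP.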